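`CO[CH2:6]/[CH:1]=[CH:8]\[CH:2]=[CH2:4]>>CO/[CH:6]=[CH:1]/[CH:8]=[CH:2]\[CH3:4]`

`C[Si](C)(C)[CH2:6]/[CH:1]=[CH:8]\[CH:2]=[CH2:4]>>C[Si](C)(C)/[CH:6]=[CH:1]/[CH:8]=[CH:2]\[CH3:4]`

Read from left to right, both reactions drawn here are of one class: each is a [1,5]-sigmatropic hydrogen shift.

Same in the methoxy member and the trimethylsilyl member: a chain of five carbons, running C6, C1, C8, C2, C4, with double bonds at C1-C8 and C2-C4. Each reactant is a diene with a methylene end at C4, and C6 is a saturated carbon carrying H6. The bond changes are shared too: H6-C4 forms and H6-C6 breaks in the same step, C6-C1 rises to a double bond, C8-C2 rises to a double bond, C1-C8 drops to a single bond and C2-C4 drops to a single bond. The one changed group sits directly on C6, a reacting atom that gives up H6: the methoxy member has a methoxy group attached there through oxygen, the trimethylsilyl member a trimethylsilyl group attached there through silicon. Each product is again a diene, with a methyl end at C4 and the group on C6, now a doubly bonded carbon.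

No lower barrier is named where the two lie within 1.0 kcal/mol; the zero of both barriers is the reactant at its lowest located minimum; all barriers here are electronic energies in the gas phase; both levels are asked on one set of geometries, optimised at B3LYP-D3(BJ)/def2-SVP.

At B3LYP-D3(BJ)/def2-SVP one finds a barrier of 31.2 kcal/mol for the methoxy member and of 37.1 kcal/mol for the trimethylsilyl member, a gap of 5.9 kcal/mol with the methoxy member as the lower.

At ωB97M-V/def2-TZVP, the methoxy member has a barrier of 35.6 kcal/mol and the trimethylsilyl member one of 40.4 kcal/mol; the methoxy member's is the lower by 4.8 kcal/mol.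

Set against B3LYP-D3(BJ)/def2-SVP, ωB97M-V/def2-TZVP moves the methoxy member's barrier by +4.4 kcal/mol and the trimethylsilyl member's by +3.3 kcal/mol; the gap between the two, counted as the trimethylsilyl member's barrier less the methoxy member's, changes from +5.9 kcal/mol to +4.8 kcal/mol, by 1.1 kcal/mol.

Taking the counted pairs of the class together, 146 pairs of 105 reactions, the sizes of the moves have these medians: 2.5 kcal/mol for a barrier, 0.6 kcal/mol for a gap; for eight of ten gaps the move is 0.9 kcal/mol or less; 58 of the pairs have a gap that is called at B3LYP-D3(BJ)/def2-SVP: at ωB97M-V/def2-TZVP the order is kept in 43 of these, turned round in none and too close to call in 15; this pair is among those counted.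

Where a further pair of the class comes in, the estimate of the gap at ωB97M-V/def2-TZVP is the gap at B3LYP-D3(BJ)/def2-SVP, to within 0.9 kcal/mol in eight cases of ten; a single barrier is another matter: its median move, 2.5 kcal/mol, is at least twice the gap's, 0.6 kcal/mol; what is counted is how the change of level carries through a pair, not the error of either level.

Worked on this pair: a move of 1.1 kcal/mol, beyond the 0.9 kcal/mol that eight of ten keep; and the order stands: the lower barrier is the methoxy member's at B3LYP-D3(BJ)/def2-SVP and at ωB97M-V/def2-TZVP.

How often such an estimate holds was counted on some computed cases of the class; for further cases it may hold less often.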